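`[Pd+:1]<-1<-2(<-[CH:4](=[CH2:6]1)C(=O)OC)([c:2]1c(ccc(c1)-n1c(c3c(c(sc3nn1)C)C)=O)F)<-[P:3](c1ccccc1[P:5]2(C)C)(C)C`

On both sides of this step the metal is Pd1, the chelate holds through P3 and P5, the methyl ester sits on C4, and the aryl ring keeps its fluorine and its thienotriazinone with the methyl groups on the thiophene part. Here is the step: `[Pd+:1]<-1<-2(<-[CH:4](=[CH2:6]1)C(=O)OC)([c:2]1c(ccc(c1)-n1c(c3c(c(sc3nn1)C)C)=O)F)<-[P:3](c1ccccc1[P:5]2(C)C)(C)C>>[Pd+:1]<-1<-2<-3(<-[P:3](C)(c4ccccc4[P:5]1(C)C)C)[C@H:4]([CH2:6][c:2]21[cH]3c(ccc1F)-n1nnc2sc(c(c2c1=O)C)C)C(=O)OC`

Behind both energies and geometries stands a neural network potential named OrbMol v2. In the starting drawing Pd1 holds the aryl ring through C2 and the acrylate alkene side-on through C4 and C6, with C6 as the terminal methylene. The drawing shows an insertion of an alkene into a bond between cationic palladium and an aryl carbon. In the starting complex Pd1 carries bis(dimethylphosphino)benzene. In the drawing C2-C6 forms while Pd1-C6 breaks, Pd1-C2 loosens and C4-C6 drops to a single bond. The complex carries a single positive charge in all, with no counterion.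

The drawing leaves some things open. Which atom sits across Pd1 from which? Does the alkene have to turn before the aryl carbon reaches it? Where does the aryl ring end up once it has moved? How far along is the new carbon-carbon bond at the top of the barrier?

At the start C2 stands across Pd1 from P5, at the end C4 from P3, and no rearranged form was computed. The alkene starts near the plane of the other ligands, so no turn from an upright form is in the barrier.

Now the shape at the three points, beginning with the atoms that react. C2-C6 goes from 2.67 Å through 2.04 Å at the top of the barrier to 1.52 Å. Inside the old alkene: in the starting form C4-C6 is 1.36 Å, at the top of the barrier 1.42 Å, in the final form 1.52 Å. Pd1-C2 is 2.07 Å in the starting form and 2.13 Å at the top of the barrier. Pd1-C6 is 2.35 Å in the starting form, 2.35 Å at the top of the barrier and 2.70 Å in the final form. Pd1-C4 is 2.14 Å at the top of the barrier and 2.10 Å in the final form. The angle C2-Pd1-C4 is 107° in the starting form and 90° at the top of the barrier. Then the chelate, phosphorus by phosphorus. Pd1-P5 moves from 2.35 Å through 2.29 Å at the top of the barrier to 2.24 Å. Pd1-P3 is 2.25 Å in the starting form, 2.28 Å at the top of the barrier and 2.34 Å in the final form.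

OrbMol v2 approximates ωB97M-V/def2-TZVPD, and a small network trained at this level on similar steps corrected the electronic energies. In the final drawing C4 is a stereocentre carrying hydrogen, the ester, C6 and Pd1, and C6 is a methylene bonded to C2. The ring that moved stays on Pd1 at the end, side-on through C2 and its neighbour. That neighbour is the ring carbon with hydrogen, between C2 and the carbon bearing the triazinone nitrogen.

Gas-phase electronic energy is meant, measured from the first minimum. Going forward, the step faces an 8.1 kcal/mol barrier. The barrier comes from one initial conformer. The second minimum sits 15.8 kcal/mol below the first. From that final form the insertion faces a return barrier of 23.9 kcal/mol.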